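Student: Which atoms of these two molecules end up joined, and what becomes of the bonds at the reacting atoms?

Tutor: Take the step as drawn, `C[C:6](=[O:4])[CH:3]=[C:7]=[O:9].C/[CH:8]=[N:5]/c1ccccc1>>C[C:6]1=[CH:3][C:7](=[O:9])[N:5](c2ccccc2)[C@@H:8](C)[O:4]1`, and begin with the groups on the reacting atoms. C6 carries a methyl group, C8 carries a methyl group and one hydrogen, N5 carries a phenyl ring, and C3, with its one hydrogen, links C6 to C7. The step drawn here, read from left to right, is a [4+2] cycloaddition of an alpha-oxoketene with an imine to a 2,3-dihydro-1,3-oxazin-4-one.

The left side holds two molecules. The alpha-oxoketene `C[C:6](=[O:4])[CH:3]=[C:7]=[O:9]` is an open chain: C6 is a carbonyl carbon, double-bonded to O4, and C7 is the ketene carbon, double-bonded to both C3 and O9. The imine `C/[CH:8]=[N:5]/c1ccccc1` has its double bond between C8 and N5. The right side holds one molecule, the product `C[C:6]1=[CH:3][C:7](=[O:9])[N:5](c2ccccc2)[C@@H:8](C)[O:4]1`, which contains a new ring of six atoms. Its ring members, in order, are O4, C6, C3, C7, N5 and C8.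

Two bonds are new: O4-C8 forms and C7-N5 forms. No pair of atoms joined on the left comes apart on the right. Three double bonds of the reactants are gone: O4-C6 drops to a single bond, C3-C7 drops to a single bond, and C8-N5 drops to a single bond. C6-C3 rises to a double bond, the one double bond of the new ring. On the product side, N5 is bonded to C7, C8 and the phenyl ring. C8 bears O4, N5, its methyl group and its hydrogen, and it is drawn with a defined configuration.

Both levels are run on one set of geometries, from B3LYP-D3(BJ)/def2-SVP; electronic energies in the gas phase are used throughout; reaction energies are differences between the separate, relaxed molecules of the two sides. The reaction energy of this step is -38.7 kcal/mol at B3LYP-D3(BJ)/def2-SVP, -35.1 kcal/mol at ωB97M-V/def2-TZVP; that is a shift of +3.6 kcal/mol. Among the 40 steps counted for this class, the median shift is +5.5 kcal/mol and eight of ten fall between +2.3 kcal/mol and +6.3 kcal/mol; this step, one of those counted, lies inside that span. As to a further step of the class, add 5.5 kcal/mol to its reaction energy at B3LYP-D3(BJ)/def2-SVP to estimate the one at ωB97M-V/def2-TZVP, allowing 3.2 kcal/mol (how far the span above reaches from its median); such a margin covers the move from one level to the other and says nothing of the error left at the second. This step by the rule: -38.7 kcal/mol plus 5.5 kcal/mol comes to -33.2 kcal/mol; the calculation at ωB97M-V/def2-TZVP has -35.1 kcal/mol, a gap of 1.9 kcal/mol, inside the margin.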